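Exam question: what does the path of the step `CO[B:8](OC)[C@H:3]1[CH:5]=[CH:7][CH:9]=[C:2]1C1OCCO1>>CO[B:8](OC)[C@@H:5]1[CH:3]=[C:2](C2OCCO2)[CH:9]=[CH:7]1` look like, from the bonds that change to the height of its barrier?

In the reactant, B8 carries two methoxy groups and stands on C3, the one saturated carbon of the five-membered ring. C3 has two ring neighbours. C2 carries a dioxolane ring, joined through the carbon between its two oxygens, and C5 carries a hydrogen. In the product B8 stands on C5, and the dioxolane ring is still on C2. C3 and C5 are neighbours, so the boron moves to the adjacent ring carbon. So B8-C5 is the bond that forms and B8-C3 the bond that breaks. Around the ring the drawing changes as well: C5-C7 drops to a single bond and C9-C2 drops to a single bond; C3-C2 rises to a double bond and C7-C9 rises to a double bond. Both methoxy groups stay on B8, and the ring keeps its five atoms. The drawing marks one stereocentre on each side, C3 in the reactant and C5 in the product. As drawn, from left to right, this step is a [1,5]-sigmatropic shift of a boryl group around a cyclopentadiene ring.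

For the path, what follows is electronic energy at B3LYP-D3(BJ)/def2-SVP in the gas phase wherever nothing else is named, with each barrier counted from the minimum at the reactant end of the path. Bond orders are Wiberg bond orders in the IAO basis. For the atoms to watch, B8, C5 and C3, at 2% of the stretch of the path in which the bonds change the electronic energy at B3LYP-D3(BJ)/def2-SVP in the gas phase is 4.4 kcal/mol above the minimum at the reactant end of the path, with B8-C5 at 2.29 Å (bond order 0.10), B8-C3 at 1.61 Å (0.84). Along the path the bonds change in one stage.

Where does the transition state lie on the way of B8 from C3 to C5? The transition state comes at 50% of the stretch of the path in which the bonds change. How high is the barrier to moving B8 from C3 to C5? The calculation gives a 16.2 kcal/mol barrier in electronic energy above the minimum at the reactant end of the path at B3LYP-D3(BJ)/def2-SVP in the gas phase. Beside it stands a 15.5 kcal/mol barrier in electronic energy above the minimum at the reactant end of the path at ωB97M-V/def2-TZVP//B3LYP-D3(BJ)/def2-SVP in the gas phase.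

How far have the bond changes come at the transition state? Judged by how far the bond changes have come at the transition state, 53% on average (under 40% early, over 60% late), the transition state is central; the per cent of the stretch says where it lies on the way, which is another measure. What do the two bonds to B8 look like at the transition state? At 50% of the stretch of the path in which the bonds change the electronic energy at B3LYP-D3(BJ)/def2-SVP in the gas phase is 16.2 kcal/mol above the minimum at the reactant end of the path, with B8-C5 at 1.79 Å (bond order 0.51), B8-C3 at 1.81 Å (0.48).

The bonds to look at again are B8-C5 and B8-C3, and at 75% of that stretch the energy is 10.5 kcal/mol, with B8-C5 at 1.63 Å (bond order 0.80), B8-C3 at 2.13 Å (0.16). The point at 75% of that stretch is not the path's end: its energy stands 5.8 kcal/mol above the minimum at the product end of the path. The step carries a reaction energy of 4.7 kcal/mol in electronic energy between the minima at the two ends of the path at B3LYP-D3(BJ)/def2-SVP in the gas phase.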